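`Cl[C:3]([CH:5]=[CH2:4])=[CH2:8].C[C:7]([N+](=O)[O-])=[CH2:2]`

Six atoms make up the ring in which the bonds change: C4, C5, C3 and C8 of the chlorodiene `[CH2:4]=[CH:5][C:3](=[CH2:8])Cl`, and C7 and C2 of the nitroalkene `[CH2:2]=[C:7](C)[N+](=O)[O-]`. C4-C7 forms and C8-C2 forms. C5-C3 rises to a double bond, while C4-C5, C3-C8 and C7-C2 each drop to a single bond. The product is the cyclohexene `C[C@@]1([N+](=O)[O-])CC=C(Cl)CC1`, and the saddle point is endo.

How high is the barrier of this one saddle point, and in which kind of energy, counted from where? A convention comes before any answer: the level is ωB97M-V/def2-TZVP//B3LYP-D3(BJ)/def2-SVP in the gas phase and the energies are given in electronic energy, unless something else is named; a barrier is counted from the separated molecules.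

In that convention the calculation gives a barrier of 17.5 kcal/mol in electronic energy above the separated molecules at ωB97M-V/def2-TZVP//B3LYP-D3(BJ)/def2-SVP in the gas phase.

What does the zero-point energy do to it? The next kind of energy yields a barrier of 19.2 kcal/mol in electronic energy with zero-point energy above the separated molecules at ωB97M-V/def2-TZVP//B3LYP-D3(BJ)/def2-SVP in the gas phase.

And the enthalpy? Here the climb comes out as a barrier of 18.5 kcal/mol in enthalpy above the separated molecules at ωB97M-V/def2-TZVP//B3LYP-D3(BJ)/def2-SVP in the gas phase.

How does the same saddle point stand in free energy? With every vibration taken as harmonic, the computed value is a barrier of 32.7 kcal/mol in free energy (harmonic, 1 atm) above the separated molecules at ωB97M-V/def2-TZVP//B3LYP-D3(BJ)/def2-SVP in the gas phase.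

The free energy of activation is the difference in free energy between the saddle point and the chosen starting point, and it is the quantity that enters the rate constant.

What happens when the low modes are treated differently? That treatment leads to a barrier of 32.9 kcal/mol in free energy (low modes after Grimme, 1 atm) above the separated molecules at ωB97M-V/def2-TZVP//B3LYP-D3(BJ)/def2-SVP in the gas phase.

Which standard state is meant? Back with the harmonic treatment, the other standard state brings a barrier of 30.8 kcal/mol in free energy (harmonic, 1 M) above the separated molecules at ωB97M-V/def2-TZVP//B3LYP-D3(BJ)/def2-SVP in the gas phase.

The last question is the starting point of the count. The two partners can form a complex ahead of the saddle point, and this complex is a zero of its own. From there the optimised structures show a barrier of 20.0 kcal/mol in electronic energy above the complex of the two partners at ωB97M-V/def2-TZVP//B3LYP-D3(BJ)/def2-SVP in the gas phase.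

In free energy the same zero gives a barrier of 25.0 kcal/mol in free energy (harmonic, 1 M) above the complex of the two partners at ωB97M-V/def2-TZVP//B3LYP-D3(BJ)/def2-SVP in the gas phase.

How far apart do the two zeros lie at the level of the geometries? There, counted from the complex of the two partners the barrier in electronic energy at B3LYP-D3(BJ)/def2-SVP in the gas phase is 4.3 kcal/mol higher than counted from the separated molecules. One caution: in a basis of this size each partner borrows the other's basis functions once the two are close, which lowers the complex and the transition state by a few kcal/mol against the separated molecules (basis-set superposition).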